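Bonds to make and break, read off `Clc1ccccc1[C:5]1=[CH:2][CH:8]=[CH:1]C[CH2:4]1>>Clc1ccccc1[C:5]1=[CH:4]C[CH2:1][CH:8]=[CH:2]1`: H4-C1 forms and H4-C4 breaks. The step drawn here, read from left to right, is a [1,5]-sigmatropic hydrogen shift.

Start with the reactant. It is a cyclohexadiene, a six-membered carbocycle with two double bonds, one between C5 and C2 and one between C8 and C1. The single bond C2-C8 joins them, so a conjugated diene runs C5, C2, C8, C1. Two saturated carbons close the ring: C4, which is bonded to C5, and an unlabelled methylene carbon that links C4 to C1. C4 is itself a methylene carbon, and H4 is one of its two hydrogens.

Now walk the chain from the atom H4 leaves to the atom it reaches: C4, C5, C2, C8, C1. That makes five carbons, with H4 going from one end of the chain to the other. No carbon-carbon bond forms or breaks; the skeleton stays as drawn, and the double bonds move along the chain in the same step. C4-C5 rises to a double bond. C2-C8 rises to a double bond. C5-C2 drops to a single bond, and C8-C1 drops to a single bond.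

The product is again a cyclohexadiene, and its conjugated diene now runs C4, C5, C2, C8. C1 has become a methylene carbon, carrying the former H4 and the hydrogen it had already. C4 is left with one hydrogen. The unlabelled methylene carbon still links C4 and C1 and takes no part in the bond changes.

What sits on the reacting atoms? C5 carries an ortho-chlorophenyl group, bonded through an aryl carbon whose neighbour bears the chlorine. That group is the one substituent on the six-membered ring. C2, C8 and C1 each have one hydrogen in the reactant, so C4 and C1, the two carbons between which H4 travels, carry hydrogens and ring bonds alone. The aryl group stands on the neighbour of C4. In the reactant, C5 is an end of the diene; in the product, C5 is an inner carbon of the diene, next to C2.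

A bond's progress is the share made of its change in Wiberg bond order from end to end of the path; the energies, electronic, in the gas phase, at B3LYP-D3(BJ)/def2-SVP, count from the minimum at the reactant end of the path. 44.2 kcal/mol is the barrier, +2.0 kcal/mol the reaction energy. The saddle point has H4-C1 at 1.51 Å (bond order 0.44) and H4-C4 at 1.52 Å (bond order 0.43). There the two forming and breaking bonds have come 51% of their way on the mean; in its class, 508 steps computed alike, the median is 49% and eight of ten lie between 47% and 51%: this step lies at the upper edge of that span, within a point of its end. Of these steps the half with a reaction energy of -3.4 kcal/mol or under has its saddle points at a median of 49%, the other half at 50%: within a point of each other: in this class the two halves do not part; this step is of the half with the higher reaction energies. Three classes, computed alike and ordered by their median reaction energies, each with that median and, behind it, the median of how far the bonds have come at its saddle points: a 1,3-dipolar cycloaddition of a nitrile sulfide to an alkyne, 205 steps: -75.4 kcal/mol, 18%; a retro-Diels-Alder loss of an alkene from a bicyclooctadiene to an arene, 43 steps: -10.3 kcal/mol, 50%; this step's class, 508 steps: -3.4 kcal/mol, 49%. Within 2 points of the median of this step's class: there lie eight of ten or more of its steps, and so much a next step of the class has to allow for.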